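At the reactant end of the path stand two partners, and as a synthetic chemist I start by looking at what is drawn: `[CH2:1]=[NH+:7][CH2-:3].C1C[CH:4]=[C:9](C2OCCO2)C1>>C1C[C@@H:4]2[CH2:1][NH:7][CH2:3][C@:9]2(C2OCCO2)C1`. The step drawn here, read from left to right, is a 1,3-dipolar cycloaddition of an azomethine ylide to an alkene. The ring that holds the reacting double bond sits under the dipole's middle atom, and the group on that ring's reacting carbon points away from that atom.

Take the left-hand partner. It is a chain of three heavy atoms, C1, N7 and C3. C1 is a methylene end, joined to N7 by a double bond. N7 carries one hydrogen and the formal plus charge. C3 is the other methylene end, joined to N7 by a single bond and carrying the formal minus charge. The right-hand partner is neutral: a five-membered carbon ring with one double bond, C4-C9. C4 carries one hydrogen and C9 carries none. The other three ring atoms are methylene groups. The substituent on C9 is a second five-membered ring with two oxygens in it, attached through the carbon that lies between those oxygens.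

Reading across the arrow, two bonds form: C1-C4 and C3-C9. C1-N7 drops to a single bond, and C4-C9 drops to a single bond. The drawing closes a new five-membered ring out of C1, N7, C3, C9 and C4, fused to the carbon ring along C4-C9. N7 keeps its hydrogen and ends up neutral. C9 ends up with four carbon neighbours, and the product is drawn with a fixed configuration at C4 and C9.

The drawing leaves the distances and the energies open. For what comes next, unless the sentence names something else, read every energy as electronic energy at B3LYP-D3(BJ)/def2-SVP in the gas phase and every barrier as measured from the complex of the two partners. In the same way, the charges are IAO charges and the bond orders are of Wiberg's kind, in the IAO basis.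

How far apart stand C1 and C4, and C3 and C9, the two pairs that have to bond? 1% into the stretch of the path in which the bonds change, the electronic energy at B3LYP-D3(BJ)/def2-SVP in the gas phase stands at 1.1 kcal/mol above the complex of the two partners; C1-C4 is 2.78 Å long (bond order 0.09), C3-C9 is 2.83 Å long (0.08).

Where does the transition state lie? The transition state is reached at 28% of the stretch of the path in which the bonds change.

How high is the climb to it? The calculation gives a 2.6 kcal/mol barrier in electronic energy above the complex of the two partners at B3LYP-D3(BJ)/def2-SVP in the gas phase. Beside it stands a 4.2 kcal/mol barrier in electronic energy above the complex of the two partners at ωB97M-V/def2-TZVP//B3LYP-D3(BJ)/def2-SVP in the gas phase.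

And how far have C1-C4 and C3-C9 come at the transition state? The two forming bonds have made 21% of their change in bond order at the transition state, on average: by that measure (under 40% early, over 60% late) it is early; where it lies on the way, in per cent of the stretch, is another measure. Along the path the bonds change in one stage.

C1-C4 and C3-C9 are again the bonds to read at the close of the stretch. 100% into the stretch of the path in which the bonds change, the electronic energy at B3LYP-D3(BJ)/def2-SVP in the gas phase stands at 50.2 kcal/mol below the complex of the two partners; C1-C4 is 1.63 Å long (bond order 0.95), C3-C9 is 1.74 Å long (0.89). Mind you, the point at 100% of that stretch is not the path's end: its energy stands 11.7 kcal/mol above the minimum at the product end of the path. The step as drawn carries a -61.9 kcal/mol reaction energy in electronic energy between the minima at the two ends of the path at B3LYP-D3(BJ)/def2-SVP in the gas phase.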